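`COc1ccc(C[S@H+:7][Si-:6](C)C)cc1`

Two bonds have to change here: Si6-H7 forms and S7-H7 breaks. Both involve the same atom, H7, so H7 leaves S7 for Si6 in the same step. The reaction as drawn is `COc1ccc(C[S@H+:7][Si-:6](C)C)cc1>>COc1ccc(C[S:7][SiH:6](C)C)cc1`.

As drawn, from left to right, this step is a shift of a hydrogen from sulfur to silicon in the Lewis adduct of a silylene with a single thiol molecule, the second half of the insertion into the S-H bond, computed in the gas phase.

On the left of the arrow, S7 carries three substituents: H7, Si6 and the methylene carbon of the benzyl group, whose ring bears a methoxy group at the opposite position. S7 has a formal positive charge. Si6 carries two methyl groups besides S7, which makes three substituents in all, and it has a formal negative charge. On the right of the arrow, both formal charges are gone. S7 now has two substituents, Si6 and the methylene carbon, while Si6 has four: S7, the former H7 and the two methyl groups. The link between S7 and Si6 is drawn as a single bond on both sides. The ring, the methoxy group, the methylene carbon and the two methyl groups are also drawn alike on both sides. Of the atoms drawn, H7 alone changes its partner. From the drawing, two matters stay open: the place of the transition state on the path and the height of its barrier.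

Throughout, unless the sentence names something else, read every energy as electronic energy at B3LYP-D3(BJ)/def2-SVP in the gas phase and every barrier as measured from the minimum at the reactant end of the path. For the bonds, the charges are IAO charges and the bond orders are of Wiberg's kind, in the IAO basis.

The atoms to watch along the path are H7, S7 and Si6, through the distances Si6-H7 and S7-H7. 8% into the stretch of the path in which the bonds change, the electronic energy at B3LYP-D3(BJ)/def2-SVP in the gas phase stands at 6.8 kcal/mol above the minimum at the reactant end of the path; Si6-H7 is 2.30 Å long (bond order 0.07), S7-H7 is 1.37 Å long (0.90).

Where on the path does the transition state lie? 59% of the stretch of the path in which the bonds change lies before the transition state. How far have the two bonds changed in bond order at that point? At the transition state the two forming and breaking bonds stand, on average, at 53% of their change in bond order; under 40% counts as early and over 60% as late, so it is central; the per cent of the stretch measures something else, the place on the way.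

How high does the transition state stand? The calculation gives a 10.3 kcal/mol barrier in electronic energy above the minimum at the reactant end of the path at B3LYP-D3(BJ)/def2-SVP in the gas phase. Beside it stands a 13.5 kcal/mol barrier in electronic energy above the minimum at the reactant end of the path at ωB97M-V/def2-TZVP//B3LYP-D3(BJ)/def2-SVP in the gas phase.

Then H7 is the atom to look at again, between Si6 and S7. 76% into the stretch of the path in which the bonds change, the electronic energy at B3LYP-D3(BJ)/def2-SVP in the gas phase stands at 8.7 kcal/mol above the minimum at the reactant end of the path; Si6-H7 is 1.58 Å long (bond order 0.69), S7-H7 is 1.78 Å long (0.27).

The point at 76% of that stretch is not the path's end: its energy stands 60.4 kcal/mol above the minimum at the product end of the path. The step as a whole comes out with a reaction energy of -51.7 kcal/mol in electronic energy between the minima at the two ends of the path at B3LYP-D3(BJ)/def2-SVP in the gas phase.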